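The cyclopropyl member is `F[B-:1](F)([CH2:4][CH:6]=[CH2:2])[N+:3](C1CC1)=[CH2:9]>>F[B:1](F)[N:3](C1CC1)[CH2:9][CH2:2][CH:6]=[CH2:4]`, and the (methoxycarbonyl)methyl member is `COC(=O)C[N+:3]([B-:1](F)(F)[CH2:4][CH:6]=[CH2:2])=[CH2:9]>>COC(=O)C[N:3]([B:1](F)F)[CH2:9][CH2:2][CH:6]=[CH2:4]`. The pair shown is made of two reactions of a single class: each time, from left to right as drawn, a transfer of the allyl group from boron to the imine carbon within the adduct of an allylborane with an imine, over a ring of six, giving an aminoborane.

In both reactions the left-hand side holds the same framework: B1 carries two fluorine atoms and is bonded to N3 and to the allyl carbon C4; C4 is joined to C6, and C6 is double-bonded to the terminal carbon C2; N3 is double-bonded to the methylene carbon C9. B1 bears a formal negative charge and N3 a formal positive charge. The right-hand side is an aminoborane with no formal charges, in which a four-carbon chain runs from N3 through C9, C2 and C6 to C4. Its new bond is C2-C9, and C4-B1 is gone, which leaves B1 with three bonds. C2-C6 drops to a single bond, C6-C4 rises to a double bond, and N3-C9 drops to a single bond. The one group changed from member to member stands directly on N3, an atom whose bonds change, on both sides of each reaction. In the cyclopropyl member a carbon of a three-membered ring is bonded to N3. In the (methoxycarbonyl)methyl member a methylene carbon is bonded to N3, and that carbon separates N3 from the ester group.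

Both reaction energies are defined alike: the difference between the reactant and the product, each at its lowest located minimum, with the left-hand side subtracted; lower means further towards the negative; at 1.0 kcal/mol or less apart, two reaction energies are too close to call; the structures of reactants and products were optimised once, at B3LYP-D3(BJ)/def2-SVP, and both levels use them; neither the kind of energy nor the medium changes: each number is an electronic reaction energy in the gas phase. At M06-2X/def2-TZVP the cyclopropyl member shows a reaction energy of -26.2 kcal/mol, the (methoxycarbonyl)methyl member one of -27.3 kcal/mol; the two differ by 1.1 kcal/mol, with the (methoxycarbonyl)methyl member the lower. The reaction energies at ωB97M-V/def2-TZVP are -26.1 kcal/mol (the cyclopropyl member) and -27.0 kcal/mol (the (methoxycarbonyl)methyl member); the two differ by 0.9 kcal/mol: too close to call. On paper, the (methoxycarbonyl)methyl member's reaction forwards and the cyclopropyl member's backwards add up to an exchange, whose energy is the (methoxycarbonyl)methyl member's reaction energy less the cyclopropyl member's. The step from M06-2X/def2-TZVP to ωB97M-V/def2-TZVP changes the reaction energy of the cyclopropyl member by +0.1 kcal/mol and that of the (methoxycarbonyl)methyl member by +0.3 kcal/mol; the difference was -1.1 kcal/mol and becomes -0.9 kcal/mol: a change of 0.2 kcal/mol. The count for this class covers 182 pairs built from 134 reactions: signs aside, the median is 0.3 kcal/mol for a reaction energy's shift and 0.2 kcal/mol for a difference's change, and 0.3 kcal/mol bounds the change in eight pairs out of ten; for the 128 pairs that can be ranked at M06-2X/def2-TZVP, the ranking at ωB97M-V/def2-TZVP is the same in 113, reversed in none and too close to call in 15; the pairs counted for the class include this pair. For one more pair from the class, take the difference as it stands at M06-2X/def2-TZVP and use that value at ωB97M-V/def2-TZVP: eight pairs out of ten stay within 0.3 kcal/mol; the ranking is kept in 113 of 128 ranked pairs; single reaction energies are shifted more, but less than twice as much: 0.3 kcal/mol against 0.2 kcal/mol in the median; the counts compare one setting with the other and give no verdict on either level. This pair: a change of 0.2 kcal/mol in the difference, within the 0.3 kcal/mol that covers eight pairs in ten; the ranking that can be given at M06-2X/def2-TZVP, with the (methoxycarbonyl)methyl member lower, is too close to call at ωB97M-V/def2-TZVP.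

How often such an estimate holds was counted on some computed cases of the class; for further cases it may hold less often.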